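`CC(C)CC(C)(C)[C:6]#[CH:4].Cl[B:7](Cl)[Cl:1]>>CC(C)CC(C)(C)/[C:6](=[CH:4]/[Cl:1])[B:7](Cl)Cl`

`CC(C)(c1ccc([N+](=O)[O-])cc1)[C:6]#[CH:4].Cl[B:7](Cl)[Cl:1]>>CC(C)(c1ccc([N+](=O)[O-])cc1)/[C:6](=[CH:4]/[Cl:1])[B:7](Cl)Cl`

Read from left to right, both reactions drawn here are of one class: each is a haloboration of an alkyne, boron and the halogen adding to one side over four centres.

Same in both: the partner is boron trichloride, with boron B7 carrying three chlorines, one of them labelled Cl1. Both alkynes are terminal, with C4 as the end carbon, still carrying its hydrogen, and C6 as the inner carbon. In each, C6 is bonded to a quaternary carbon that bears two methyl groups.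

The bond changes are shared as well. Two bonds form: C6-B7 and C4-Cl1. One breaks: B7-Cl1. C6-C4, drawn triple in the alkyne, is drawn double in the product.

The one change is the remaining substituent on that quaternary carbon. In the isobutyl member it is an isobutyl group: a methylene joined to a carbon with two methyls. In the 4-nitrophenyl member it is a benzene ring with a nitro group opposite the point of attachment. Note to self on position: in both members the group sits on no reacting atom. It hangs from the quaternary carbon, which is the neighbour of C6.

The products are chloroalkenes. C6 carries the quaternary carbon and a dichloroboryl group, with two chlorines left on B7, and C4 carries Cl1 and its hydrogen.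

The geometries come from B3LYP-D3(BJ)/def2-SVP for both levels; no lower barrier is named where the two lie within 1.0 kcal/mol; the numbers compared are electronic energies in the gas phase; the two barriers have the same kind of zero: the separated molecules.

At B3LYP-D3(BJ)/def2-SVP one finds a barrier of 11.7 kcal/mol for the isobutyl member and of 14.8 kcal/mol for the 4-nitrophenyl member: the two lie 3.1 kcal/mol apart, and the isobutyl member has the lower barrier.

The isobutyl member's barrier stands at 17.5 kcal/mol and the 4-nitrophenyl member's at 19.9 kcal/mol at B3LYP-D3(BJ)/def2-TZVP; the isobutyl member's is the lower by 2.4 kcal/mol.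

The barriers move by +5.8 kcal/mol for the isobutyl member and by +5.1 kcal/mol for the 4-nitrophenyl member between B3LYP-D3(BJ)/def2-SVP and B3LYP-D3(BJ)/def2-TZVP; the gap between the two, counted as the 4-nitrophenyl member's barrier less the isobutyl member's, changes from +3.1 kcal/mol to +2.4 kcal/mol, by 0.7 kcal/mol.

Across 52 counted pairs of 61 reactions in this class, by size, the median move is 4.3 kcal/mol for a barrier and 0.5 kcal/mol for a gap, and eight gaps of ten move by 0.9 kcal/mol or less; the order that is called at B3LYP-D3(BJ)/def2-SVP, in 36 pairs, stands at B3LYP-D3(BJ)/def2-TZVP in 32, is turned round in none and is too close to call in 4; the class's count takes in this pair too.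

For a further pair of this class, the gap at B3LYP-D3(BJ)/def2-SVP stands for the gap at B3LYP-D3(BJ)/def2-TZVP, give or take 0.9 kcal/mol in eight cases of ten; a barrier by itself moves by 4.3 kcal/mol in the median, at least twice as far as a gap (0.5 kcal/mol); the 0.9 kcal/mol comes from the spread of the gaps' moves and says nothing of the error of either level.

The gap of this pair moves by 0.7 kcal/mol, which lies within the 0.9 kcal/mol that covers eight cases of ten; and the order stands: the lower barrier is the isobutyl member's at B3LYP-D3(BJ)/def2-SVP and at B3LYP-D3(BJ)/def2-TZVP.

How often such an estimate holds was counted on some computed cases of the class; for further cases it may hold less often.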